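`CC(=O)[N-:1][N+:6](C)=[CH2:2].COC(=O)[CH:4]=[CH2:3]`

Let me start with the bonds. C2-C4 forms. N1-C3 forms. Those are the two new bonds, and they join `CC(=O)[N-:1][N+:6](C)=[CH2:2]` to `COC(=O)[CH:4]=[CH2:3]`. C2-N6 is drawn double in the first molecule and drops to a single bond. C4-C3 is drawn double in the acrylate and drops to a single bond. Nothing breaks outright.

Now I read the atoms. N1 carries the formal negative charge and the acetyl group. N6 carries the formal positive charge and a methyl group. C2 is the methylene end on N6. So the three atoms N1, N6 and C2 make up one reacting unit. In the other partner, C3 is the methylene end of the alkene. C4 is the carbon that bears the ester group.

Where does each end go? C2 goes to C4, the substituted carbon. N1 goes to C3, the unsubstituted end. I count the ring in the product `COC(=O)[C@H:4]1[CH2:2][N:6](C)[N:1](C(C)=O)[CH2:3]1`: two nitrogens and three carbons, so a five-membered ring. The ester group ends up on a stereocentre, across the ring from the two nitrogens. The calculated transition state has the endo shape, with the acrylate s-cis.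

My questions are these. How does the path run, in one go or with a stop on the way? Where on it does the transition state sit? How high is the climb? Where does each new bond reach the midpoint of its change?

I need conventions before I touch a number. On the energies: barriers are counted from the complex of the two partners; unless something else is named they are given in electronic energy, in the gas phase, at B3LYP-D3(BJ)/def2-SVP. On the bonds: by bond order is meant the Wiberg bond order in the IAO basis.

I begin at the reactant end and look at the two gaps that have to close. There, at 1% of the stretch of the path in which the bonds change the electronic energy at B3LYP-D3(BJ)/def2-SVP in the gas phase is 1.0 kcal/mol above the complex of the two partners, with C2-C4 at 2.83 Å (bond order 0.06), N1-C3 at 2.48 Å (0.13).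

Next I want the overall form of the route. The path runs in one stage. That leaves one saddle point to locate. In the calculation, the transition state comes at 40% of the stretch of the path in which the bonds change. Also, judged by how far the bond changes have come, the transition state is early.

How high is that saddle point? The geometry's own level yields a barrier of 3.6 kcal/mol in electronic energy above the complex of the two partners at B3LYP-D3(BJ)/def2-SVP in the gas phase. The single-point refinement on the same geometry yields a barrier of 6.3 kcal/mol in electronic energy above the complex of the two partners at ωB97M-V/def2-TZVP//B3LYP-D3(BJ)/def2-SVP in the gas phase.

Now the midpoints of the two new bonds. I take the carbon-carbon bond: C2-C4 reaches half of its change at 62% of the stretch of the path in which the bonds change. Then the nitrogen-carbon bond: N1-C3 reaches half of its change at 52% of that stretch.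

What is left is the product end. I look at the same two contacts again and at the energy beside them. Is the ring closed there, and where does the energy stand? Close to the end, at 96% of the stretch of the path in which the bonds change the electronic energy at B3LYP-D3(BJ)/def2-SVP in the gas phase is 28.9 kcal/mol below the complex of the two partners, with C2-C4 at 1.70 Å (bond order 0.87), N1-C3 at 1.55 Å (0.92).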